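`c1ccc([C:2]#[N+:7][S-:6])cc1.COC[C:4]#[CH:5]>>COC[c:4]1[c:2](-c2ccccc2)[n:7][s:6][cH:5]1`

`c1ccc([C:2]#[N+:7][S-:6])cc1.CC[C:4]#[CH:5]>>CC[c:4]1[c:2](-c2ccccc2)[n:7][s:6][cH:5]1`

Read from left to right, both reactions drawn here are of one class: each is a 1,3-dipolar cycloaddition of a nitrile sulfide to an alkyne.

Same in both the methoxymethyl member and the ethyl member: one molecule is benzonitrile sulfide, with a phenyl ring on C2, C2 triple-bonded to N7, and N7 bonded to S6. N7 carries the formal plus charge and S6 the formal minus charge. The other molecule is a terminal alkyne, with C4 and C5 joined by a triple bond and the hydrogen on C5. Two bonds form in each reaction: C2-C4 and S6-C5. No bond is drawn as breaking. C2-N7 and C4-C5 are triple bonds in the reactants and ring bonds in the products. The new ring has five atoms, running C2, N7, S6, C5, C4, and it is an isothiazole.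

Now the one change, the group on C4. In the methoxymethyl member it is a methylene carrying a methoxy oxygen; in the ethyl member it is a methylene carrying a methyl. Either group sits directly on C4, an atom of the new C2-C4 bond. The methoxymethyl member ends as the phenyl isothiazole with methoxymethyl on C4, the ethyl member as the same ring with ethyl on C4.

Two barriers that lie 1.0 kcal/mol or less apart count as too close to call; the zero of both barriers is the separated molecules; the energies in both media rest on the geometries optimised in the gas phase; electronic energy and the level B3LYP-D3(BJ)/def2-SVP apply to every barrier here.

The methoxymethyl member's barrier stands at 7.1 kcal/mol and the ethyl member's at 9.1 kcal/mol in the gas phase: the methoxymethyl member has the lower barrier, by 2.0 kcal/mol.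

In a conductor-like polarizable continuum model of toluene, the methoxymethyl member has a barrier of 8.2 kcal/mol and the ethyl member one of 10.4 kcal/mol: the two lie 2.2 kcal/mol apart, and the methoxymethyl member has the lower barrier.

The barriers move by +1.1 kcal/mol for the methoxymethyl member and by +1.3 kcal/mol for the ethyl member between the gas phase and the conductor-like model of toluene; with its sign, as the ethyl member's barrier less the methoxymethyl member's, the gap reads +2.0 kcal/mol and then +2.2 kcal/mol: a move of 0.2 kcal/mol.

With 383 pairs of 291 reactions of this class counted, a single barrier moves by a median of 1.2 kcal/mol, the gap of a pair by a median of 0.1 kcal/mol, signs left aside; eight of ten gaps stay within 0.3 kcal/mol; the order that is called in the gas phase, in 134 pairs, stands in the conductor-like model of toluene in 121, is turned round in none and is too close to call in 13; the class's count takes in this pair too.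

When a further pair of the class is taken up, take the gap in the gas phase as the estimate of the gap in the conductor-like model of toluene, usually to within 0.3 kcal/mol; a barrier by itself moves by 1.2 kcal/mol in the median, at least twice as far as a gap (0.1 kcal/mol); the 0.3 kcal/mol comes from the spread of the gaps' moves and says nothing of the error of the continuum model.

This pair's own move of the gap, 0.2 kcal/mol, lies within the 0.3 kcal/mol that covers eight cases of ten; the methoxymethyl member has the lower barrier in the gas phase and in the conductor-like model of toluene alike: the order holds.

How often such an estimate holds was counted on some computed cases of the class; for further cases it may hold less often.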